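Let us look at what sits on the reacting atoms in `C[N:6]=[N+:7]=[N-:2].Fc1cccc(C[C:8]#[CH:1])c1>>C[n:6]1[n:7][n:2][c:8](Cc2cccc(F)c2)[cH:1]1`. N6 carries the methyl group, N7 stands between N6 and N2, and N2 is the open end of the azide. C1 is the alkyne carbon with the hydrogen on it. C8 carries the methylene group, which leads to a benzene ring with a fluorine meta to that link. N6-C1 and N2-C8 are the two bonds that form, so a ring of five atoms closes.

The step drawn here, read from left to right, is a 1,3-dipolar cycloaddition of an azide to an alkyne.

What could we say from the drawing alone? The forecaster judged the alkyne unactivated. It thought the fluorine too remote to matter across the methylene spacer. The forecaster thought the azide had neither strong donor nor acceptor tuning. It expected large frontier-orbital gaps on both partners. The barrier should then lie near the top of the range for these partners. Counting from the complex should add to the electronic barrier as well. For the reaction energy, the forecaster reasoned that two pi bonds would become two sigma bonds. It expected the gain of the new ring to make the step strongly exothermic.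

Now we fix our way of counting: unless something else is named, barriers are counted from the complex of the two partners and given in electronic energy, in the gas phase, at ωB97M-V/def2-TZVP//B3LYP-D3(BJ)/def2-SVP. Our starting value is a barrier of 22.9 kcal/mol at ωB97M-V/def2-TZVP//B3LYP-D3(BJ)/def2-SVP in the gas phase, in electronic energy, above the complex of the two partners. As to the height of this saddle point, the blind forecast of 26.0 kcal/mol for the barrier in electronic energy above the complex of the two partners at ωB97M-V/def2-TZVP//B3LYP-D3(BJ)/def2-SVP in the gas phase came out 3.1 kcal/mol too high.

We can now walk through the kinds of energy. Zero-point energy is the next term on the board, and we write down a barrier of 23.0 kcal/mol at ωB97M-V/def2-TZVP//B3LYP-D3(BJ)/def2-SVP in the gas phase, in electronic energy with zero-point energy, above the complex of the two partners. Going from electronic energy to electronic energy with zero-point energy at B3LYP-D3(BJ)/def2-SVP in the gas phase moves the barrier, counted from the complex of the two partners, by 0.1 kcal/mol: the two values count as about the same. Enthalpy comes next, with a barrier of 22.0 kcal/mol at ωB97M-V/def2-TZVP//B3LYP-D3(BJ)/def2-SVP in the gas phase, in enthalpy, above the complex of the two partners. Going from electronic energy to enthalpy at B3LYP-D3(BJ)/def2-SVP in the gas phase moves the barrier, counted from the complex of the two partners, by 0.9 kcal/mol: the two values count as about the same.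

The free energy of activation is the free-energy gap between the saddle point and the starting minimum, the quantity that enters the rate of the step. The harmonic treatment gives a barrier of 26.0 kcal/mol at ωB97M-V/def2-TZVP//B3LYP-D3(BJ)/def2-SVP in the gas phase, in free energy (harmonic, 1 atm), above the complex of the two partners. Going from electronic energy to free energy (harmonic, 1 atm) at B3LYP-D3(BJ)/def2-SVP in the gas phase raises the barrier, counted from the complex of the two partners, by 3.1 kcal/mol. Treating the low modes after Grimme brings us to a barrier of 24.7 kcal/mol at ωB97M-V/def2-TZVP//B3LYP-D3(BJ)/def2-SVP in the gas phase, in free energy (low modes after Grimme, 1 atm), above the complex of the two partners. Going from electronic energy to free energy (low modes after Grimme, 1 atm) at B3LYP-D3(BJ)/def2-SVP in the gas phase raises the barrier, counted from the complex of the two partners, by 1.8 kcal/mol. Moving the standard state, we reach a barrier of 26.0 kcal/mol at ωB97M-V/def2-TZVP//B3LYP-D3(BJ)/def2-SVP in the gas phase, in free energy (harmonic, 1 M), above the complex of the two partners in the harmonic treatment. With the low modes after Grimme, we reach a barrier of 24.7 kcal/mol at ωB97M-V/def2-TZVP//B3LYP-D3(BJ)/def2-SVP in the gas phase, in free energy (low modes after Grimme, 1 M), above the complex of the two partners.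

The path ends at the product, `Cn1cc(Cc2cccc(F)c2)nn1`. We note a reaction energy of -71.4 kcal/mol at B3LYP-D3(BJ)/def2-SVP in the gas phase, in electronic energy, between the minima at the two ends of the path. We also note a reaction energy of -73.2 kcal/mol at ωB97M-V/def2-TZVP//B3LYP-D3(BJ)/def2-SVP in the gas phase, in electronic energy, between the minima at the two ends of the path. The blind forecast of -60.0 kcal/mol for the reaction energy in electronic energy between the minima at the two ends of the path at ωB97M-V/def2-TZVP//B3LYP-D3(BJ)/def2-SVP in the gas phase came out 13.2 kcal/mol too high.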